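The forecaster had the structures, the bonds that change and the question asked; it saw no number of the calculation. The reaction as drawn is `c12c([C@H](N([C:4](=[O:7])[O:1][C:5](C)([CH3:2])C)CC#C)C(CO2)(C)C)cc(C)cc1>>[OH:7][C:4](N([C@@H]1C(COc2c1cc(C)cc2)(C)C)CC#C)=[O:1].[C:5](C)(C)=[CH2:2]`.

In kind, the step is a loss of isobutene from a tert-butyl carbamate.

What can be read off the drawing? C4 is the carbonyl carbon of the carbamate. It bears O7 by a double bond, O1 by a single bond, and the nitrogen. O1 joins C4 to C5, the central carbon of the tert-butyl group. C2 is one of the three methyl carbons on C5, and H2 is a hydrogen on C2. As drawn, O7-H2 forms, O1-C5 breaks and C2-H2 breaks. C4-O7 becomes a single bond, C4-O1 becomes a double bond and C5-C2 rises to a double bond.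

What should the saddle point look like? The forecaster reasoned that the tertiary carbon C5 would stabilise positive charge well. It pictured a tight ion pair of a tert-butyl cation and a carbamate anion.

What should that mean for the barrier? The forecaster reasoned that the charge separation would find no stabilisation in the gas phase. It thought that donation from the nitrogen lone pair would make the carbonyl oxygen more basic. That donation should ease the proton pick-up and trim the barrier slightly against a simple tert-butyl ester.

How far should each bond stretch? The forecaster expected O1-C5 to be greatly elongated and nearly ionised. It expected C2-H2 to be stretched only moderately, with the proton closer to carbon than to O7. The forecaster thought that proton transfer would be the later event.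

Now the calculation. The origin of both energies and geometries is a neural network potential named OrbMol v2. The potential imitates ωB97M-V with def2-TZVPD. A small network taught on like steps at the potential's target DFT level corrected each electronic energy. Counting starts at the minimum on the reactant side, in gas-phase electronic energy.

What is the barrier? The calculation puts the step at a barrier that comes to 42.1 kcal/mol. The blind guess of 38.0 kcal/mol for the barrier ended up 4.1 kcal/mol too low. One starting conformer stands behind the barrier.

And the balance of the whole step? It comes out as a reaction energy of 11.8 kcal/mol, between the path's two minima, the products lying together as one complex.

The bonds come next. GFN2-xTB provided the Wiberg bond orders.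

How far apart are O1 and C5? The optimised structures have O1-C5 at 1.46 Å at the reactant end of the path and O1-C5 at 2.14 Å at the transition state. The forecast of 2.40 Å for O1-C5 ended up 0.26 Å too long. The same picture carries a bond order of 0.24 for O1-C5.

How close is H2 to O7? The computed structures give O7-H2 of length 1.37 Å in the transition state, against O7-H2 at 0.98 Å in the path's last minimum. Beside these lengths stands a bond order of 0.30 for O7-H2 at the transition state.

What of the bonds that change in order alone? Around the carbonyl carbon the saddle point has a bond order of 1.32 for C4-O7 and a bond order of 1.41 for C4-O1. In the departing alkene unit the calculation yields a bond order of 1.36 for C5-C2.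

One question remains: the bond that H2 gives up. The saddle point has a bond order of 0.53 for C2-H2. The two structures show C2-H2 measuring 1.09 Å at the start of the path and C2-H2 at 1.27 Å in the transition structure. The forecast of 1.27 Å for C2-H2 turned out right to the printed digit. Electronic energies contain no zero-point energy, and a hydrogen moves in this step.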